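What do the drawn structures show before any energy is asked for? In `C[CH:5](C)[F:2]` the carbon C5 carries two methyl groups, one hydrogen and the fluorine F2. The partner `[SH-:1]` is an anion with its formal charge on sulfur S1. On the product side stand `C[CH:5](C)[SH:1]` and `[F-:2]`. The bond S1-C5 forms and the bond C5-F2 breaks, in the same step.

How high should the climb be? The forecaster reasoned that sulfur would stay a good nucleophile in a polar continuum. It thought that fluoride would be a poor leaving group, with a strong bond to carbon to give up. It reasoned that the two methyl groups would hamper the approach to the carbon from the rear, and it expected a barrier above that of a chloride or bromide. For the reaction energy the forecaster argued that trading the bond to fluorine for a weaker bond to sulfur should cost energy. It expected the stronger solvation of the small fluoride to outweigh that cost, so that the step would run downhill.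

Which barrier is meant has to be fixed before a value is quoted: barriers are counted from the separated molecules; the geometries were optimised in that medium too; unless something else is named they are given in electronic energy, in a conductor-like polarizable continuum model of acetonitrile, at ωB97M-V/def2-TZVP//B3LYP-D3(BJ)/ma-def2-SVP (with p functions on hydrogen). In that convention the saddle point has a barrier in electronic energy above the separated molecules at ωB97M-V/def2-TZVP//B3LYP-D3(BJ)/ma-def2-SVP (with p functions on hydrogen) in a conductor-like polarizable continuum model of acetonitrile that comes to 33.4 kcal/mol. The blind forecast of 28.0 kcal/mol for the barrier in electronic energy above the separated molecules at ωB97M-V/def2-TZVP//B3LYP-D3(BJ)/ma-def2-SVP (with p functions on hydrogen) in a conductor-like polarizable continuum model of acetonitrile was 5.4 kcal/mol too low. What of the two sides of the equation? The calculation finds a reaction energy of 4.2 kcal/mol in electronic energy between the separate, relaxed molecules of the two sides at ωB97M-V/def2-TZVP//B3LYP-D3(BJ)/ma-def2-SVP (with p functions on hydrogen) in a conductor-like polarizable continuum model of acetonitrile. On this second quantity, the blind forecast of -10.0 kcal/mol for the reaction energy in electronic energy between the separate, relaxed molecules of the two sides at ωB97M-V/def2-TZVP//B3LYP-D3(BJ)/ma-def2-SVP (with p functions on hydrogen) in a conductor-like polarizable continuum model of acetonitrile was 14.2 kcal/mol too low.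

How firmly does the value stand when only the level is exchanged? With the saddle point and the minima on both sides kept as optimised at B3LYP-D3(BJ)/ma-def2-SVP (with p functions on hydrogen), the barrier in electronic energy above the separated molecules in a conductor-like polarizable continuum model of acetonitrile comes to 27.7 kcal/mol at B3LYP-D3(BJ)/ma-def2-SVP (with p functions on hydrogen), 27.7 kcal/mol at B3LYP-D3(BJ)/def2-TZVP, 36.0 kcal/mol at M06-2X/def2-TZVP, 32.2 kcal/mol at PBE0-D3(BJ)/def2-TZVP and 33.4 kcal/mol at ωB97M-V/def2-TZVP. What does the medium contribute? For acetonitrile, going from the gas phase to a conductor-like polarizable continuum model of acetonitrile at B3LYP-D3(BJ)/ma-def2-SVP (with p functions on hydrogen), both on the geometries optimised in a conductor-like polarizable continuum model of acetonitrile, in electronic energy, raises the barrier, counted from the separated molecules, by 11.9 kcal/mol. For dichloromethane, going from the gas phase to a conductor-like polarizable continuum model of dichloromethane at B3LYP-D3(BJ)/ma-def2-SVP (with p functions on hydrogen), both on the geometries optimised in a conductor-like polarizable continuum model of acetonitrile, in electronic energy, raises the barrier, counted from the separated molecules, by 10.9 kcal/mol. With the third medium, going from the gas phase to a conductor-like polarizable continuum model of water at B3LYP-D3(BJ)/ma-def2-SVP (with p functions on hydrogen), both on the geometries optimised in a conductor-like polarizable continuum model of acetonitrile, in electronic energy, raises the barrier, counted from the separated molecules, by 12.0 kcal/mol.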